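Which groups sit on the reacting atoms? In `C/[N+:1]([O-:6])=[CH:7]/C1CC1`, N1 carries a methyl group and O6, and a double bond joins N1 to C7. N1 has a formal positive charge and O6 a formal negative charge. C7 bears one hydrogen and a cyclopropyl group.

What does the partner bring? In `N#C[C:2](C#N)=[CH2:5]`, a double bond joins C2 to C5. C2 bears two cyano groups, and C5 is a methylene end with two hydrogens. One alkene carbon holds both substituents and the other holds none.

What is the drawn result? The two molecules give `C[N:1]1[O:6][C:2](C#N)(C#N)[CH2:5][C@H:7]1C1CC1`.

As drawn, from left to right, this step is a 1,3-dipolar cycloaddition of a nitrone to an alkene.

Which bonds change? Two bonds form: C7-C5 links the carbon with the cyclopropyl group to the methylene end, and O6-C2 links the oxygen to the carbon with the cyano groups. C7-N1 drops to a single bond, and C5-C2 drops to a single bond. No bond is drawn as breaking.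

What shape do the reacting atoms take at the saddle point? There, N1, O6, C2, C5 and C7 form a ring of five atoms.

What does the product hold that the reactants lack? It contains a saturated five-membered ring, and its formal charges are gone. N1 bears the methyl group, O6 and C7. C2 bears O6, C5 and both cyano groups. C5 is a ring methylene. C7 bears its hydrogen, the cyclopropyl group, N1 and C5, and is drawn with a defined configuration.

The geometries come from B3LYP-D3(BJ)/def2-SVP; the barriers, electronic energies in the gas phase, count from the complex of the two partners. From the separated molecules this step's barrier at B3LYP-D3(BJ)/def2-SVP reads -1.7 kcal/mol: the minus sign means that the saddle point lies below them; they first bind to a complex 11.1 kcal/mol below them, and from that complex the barriers here are counted. The depth of the complex is no sharp number here: in a double-zeta basis close partners borrow each other's basis functions, and that lowers both the complex and the transition state by a few kcal/mol against the separated molecules.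

The barrier of this step: 9.4 kcal/mol at B3LYP-D3(BJ)/def2-SVP; 12.2 kcal/mol at B3LYP-D3(BJ)/def2-TZVP; the move, +2.8 kcal/mol. Its class, 386 steps computed alike, has a median of +2.5 kcal/mol for that change, with eight of ten from +1.7 kcal/mol to +3.1 kcal/mol: this step lies inside that span. Add the class's median to a barrier at B3LYP-D3(BJ)/def2-SVP: in eight of ten or more of these steps the sum lay within 0.8 kcal/mol of the barrier at B3LYP-D3(BJ)/def2-TZVP; on a next step of the class allow for as much. On this step itself 9.4 kcal/mol with the median added gives 11.9 kcal/mol, 0.3 kcal/mol from the 12.2 kcal/mol at B3LYP-D3(BJ)/def2-TZVP: within that allowance; with nothing added the two barriers lie 2.8 kcal/mol apart; this step is one of the 386 steps counted.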